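`CO[C:8]1=[CH:1][C@@H:5](C)[C:7](=O)[O:9][CH2:6]1>>CO[C:8](/[CH:1]=[CH:5]/C)=[CH2:6].O=[C:7]=[O:9]`

`C[C@@H:5]1[CH:1]=[C:8](C(F)(F)F)[CH2:6][O:9][C:7]1=O>>C/[CH:5]=[CH:1]/[C:8](C(F)(F)F)=[CH2:6].O=[C:7]=[O:9]`

The two reactions shown share their class: either one, taken from left to right as drawn, is a retro-hetero-Diels-Alder loss of carbon dioxide from a 3,6-dihydro-2-pyranone to a diene.

The one change between the two structures is the group on C8: the methoxy member carries a methoxy group there, bonded through its oxygen, and the trifluoromethyl member carries a trifluoromethyl group, bonded through its carbon. On the left-hand side of each reaction stands a single molecule, a six-membered ring made of C8, C1, C5, C7, O9 and C6. C7 is the carbonyl carbon of a cyclic ester, O9 is the ring oxygen of that ester, C6 is a methylene carbon, and C8 and C1 share the ring double bond. On the right-hand side stand two molecules: carbon dioxide, which holds C7 and O9, and an open-chain diene running from C6 through C8 and C1 to C5. In both reactions, C5-C7 is lost and C6-O9 is lost. C1-C5 rises to a double bond, C8-C6 rises to a double bond and O9-C7 rises to a double bond, while C1-C8 drops to a single bond. The changed group therefore sits, on both sides, on an atom whose bonds change. On the left, C8 is next to C6, the atom bonded to O9. On the right, C8 is an inner carbon of the diene.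

The structures of reactants and products were optimised once, at B3LYP-D3(BJ)/def2-SVP, and both levels use them; two reaction energies within 1.0 kcal/mol of each other are too close to call; otherwise the more negative one is named as the lower; one definition serves both members: right-hand side less left-hand side, taken between the separate, relaxed molecules of the two sides; gas phase and electronic energy are common to the four reaction energies.

The methoxy member has a reaction energy of -6.6 kcal/mol at B3LYP/def2-SVP, the trifluoromethyl member one of -4.3 kcal/mol: a difference of 2.3 kcal/mol, and the methoxy member lies lower.

The reaction energies at B3LYP-D3(BJ)/def2-SVP are -1.4 kcal/mol (the methoxy member) and 0.5 kcal/mol (the trifluoromethyl member); the two differ by 1.9 kcal/mol, with the methoxy member the lower.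

Run the trifluoromethyl member's reaction forwards and the methoxy member's backwards, on paper: the energy of that exchange is the trifluoromethyl member's reaction energy less the methoxy member's.

From B3LYP/def2-SVP to B3LYP-D3(BJ)/def2-SVP, +5.2 kcal/mol is the shift of the methoxy member's reaction energy and +4.8 kcal/mol that of the trifluoromethyl member's; the difference reads +2.3 kcal/mol at B3LYP/def2-SVP and +1.9 kcal/mol at B3LYP-D3(BJ)/def2-SVP and so changes by 0.4 kcal/mol.

Within the class (388 counted pairs from 307 reactions), signs aside, the median is 4.5 kcal/mol for a reaction energy's shift and 0.4 kcal/mol for a difference's change, and 0.9 kcal/mol bounds the change in eight pairs out of ten; of 277 pairs with a lower member at B3LYP/def2-SVP, that member is still the lower at B3LYP-D3(BJ)/def2-SVP in 259, the other one in none, and the call is too close in 18; this pair was itself counted for the class.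

For one more pair from the class, the difference at B3LYP-D3(BJ)/def2-SVP can be put equal to the one at B3LYP/def2-SVP, a rule that is off by 0.9 kcal/mol or less eight times out of ten; in 259 of the 277 ranked pairs the lower member stays the same; a difference changes by 0.4 kcal/mol in the median, a reaction energy on its own shifts by 4.5 kcal/mol: at least twice as much; what is measured is the change of level, not the error of either level.

The rule, applied to this pair, misses by 0.4 kcal/mol, within the 0.9 kcal/mol allowed; the methoxy member stays the lower member, at B3LYP/def2-SVP and at B3LYP-D3(BJ)/def2-SVP.

How often such an estimate holds was counted on some computed cases of the class; for further cases it may hold less often.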